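Put the two dienes side by side on the board, `C/[CH:9]=[CH:8]/[CH:7]=[CH:6]/C#N` and `C/[CH:9]=[CH:8]/[CH:7]=[CH:6]/OC`, and you see one difference. Each carries a methyl group on C9 at one end of the chain and a group on C6 at the other end: a cyano group in the cyano member, a methoxy group in the methoxy member. The partner in both reactions is `[CH2:2]=[CH:5]C#N`, with a cyano group on C5 and a bare methylene end at C2. What has to happen? Two bonds form, C9-C2 and C6-C5, and C8-C7 rises to a double bond, while C9-C8, C7-C6 and C2-C5 drop to single bonds. The reacting atoms form a ring of six atoms at the transition state, endo in both members. The change sits on a reacting atom: C6 is one end of the new bond to C5.

What would you expect from the structures alone? The forecaster reasoned that the cyano group on the alkene would call for a diene rich in electrons. The forecaster thought that a methoxy group on C6 would push electron density into the diene and, mistakenly, that it would concentrate the diene's filled frontier orbital on C6, when such a donor in fact makes that orbital larger at the far end, C9. It expected a cyano group on C6 to pull density out and leave two electron-poor partners. The forecaster concluded that the methoxy member would have the lower barrier. It also guessed a size for that gap.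

Energies are given in electronic energy at ωB97M-V/def2-TZVP//B3LYP-D3(BJ)/def2-SVP in the gas phase, unless something else is named, and a barrier is counted from the separated molecules. On the order of the pair, the blind forecast that the methoxy member would have the lower barrier holds: the barrier in electronic energy above the separated molecules at ωB97M-V/def2-TZVP//B3LYP-D3(BJ)/def2-SVP in the gas phase for the cyano member, 21.4 kcal/mol, is higher than that for the methoxy member, 17.0 kcal/mol. The blind forecast of 7.0 kcal/mol for the gap by which the methoxy member would lie below the other, both barriers taken in electronic energy above the separated molecules at ωB97M-V/def2-TZVP//B3LYP-D3(BJ)/def2-SVP in the gas phase, came out 2.6 kcal/mol too large. In the calculation, the barrier in electronic energy above the separated molecules at ωB97M-V/def2-TZVP//B3LYP-D3(BJ)/def2-SVP in the gas phase of the cyano member lies 4.4 kcal/mol above that of the methoxy member.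

Now open each transition state and go through the bonds one at a time. The varied group stands on C6. The bond to ask about next is C6-C5. How long is it in each member? C6-C5 at the transition state of the cyano member, 2.40 Å, is shorter than that bond at the transition state of the methoxy member, 2.49 Å. You need a definition here: bond orders are Wiberg bond orders in the IAO basis, at B3LYP-D3(BJ)/def2-SVP. How far has this bond come? C6-C5 has covered 29% of the way to its product bond order at the transition state of the cyano member, and C6-C5 has covered 24% of the way to its product bond order at the transition state of the methoxy member.

Now go to the methyl-bearing end of the diene, where C9 meets C2. What does that bond look like? C9-C2 at the transition state of the cyano member, 2.09 Å, is longer than that bond at the transition state of the methoxy member, 2.03 Å. The share of its change in bond order that C9-C2 has made at the transition state of the methoxy member, 49%, and that at the transition state of the cyano member, 45%, are about the same.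

Next, set the two new bonds against each other inside each member. Start with the methoxy member: C9-C2 at the transition state of the methoxy member, 2.03 Å, is shorter than C6-C5, 2.49 Å, and at the transition state of the methoxy member, C9-C2 is further along than C6-C5. Then the cyano member: C6-C5 at the transition state of the cyano member, 2.40 Å, is longer than C9-C2, 2.09 Å. Where do these saddle points sit on the path? The transition state is early in both members. And where does the step end? The reaction energy in electronic energy between the separate, relaxed molecules of the two sides at ωB97M-V/def2-TZVP//B3LYP-D3(BJ)/def2-SVP in the gas phase for the methoxy member, -41.4 kcal/mol, is lower than that for the cyano member, -39.9 kcal/mol.

Does the C9-C2 distance at the transition state go along with the barrier in this pair?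

In this pair the lower barrier in electronic energy above the separated molecules at ωB97M-V/def2-TZVP//B3LYP-D3(BJ)/def2-SVP in the gas phase goes with the shorter C9-C2 distance at the transition state.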